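Groups first, straight off the drawing: `c1ccc([C:5]2=[N:9][C@H:3](c3ccoc3)[CH2:4]2)cc1>>c1ccc([C:5](/[N:9]=[CH:3]\c2ccoc2)=[CH2:4])cc1`. C5 carries a phenyl group and is double-bonded to N9. C3, on the other side of N9, carries one hydrogen and a furan ring, attached through a ring carbon that is not next to the furan oxygen; as drawn, C3 is a stereocentre. C4 is a bare methylene bonded to both C3 and C5. N9 has no group of its own, only its two neighbours in the ring.

The reactant is a four-membered ring of one nitrogen and three carbons, and that ring holds one carbon-nitrogen double bond. The phenyl and furan rings hang off it as substituents on opposite sides of the nitrogen.

The whole change starts at one bond: C4-C3 breaks, and the four-membered ring opens there. In the same step, C5-N9 drops to a single bond, N9-C3 rises to a double bond, and C4-C5 rises to a double bond. The product is an open chain with the C5-N9 single bond between two double bonds. C4 is now a terminal methylene, and C3 is no longer a stereocentre. On the new double bond to nitrogen, C5 and the furan ring are drawn on the same side.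

Of this reaction's class 46 reactions are computed by us and summarised on a card (the numbers of one class's reactions, counted together); each is, as drawn, a four-electron ring opening of a 1-azetine; they all start from a 1-azetine with a methoxy or phenyl group at position 2 and a group at position 4, or a 4-methyl-1-azetine with a second group at position 4; of each the card counts the path that forms the new carbon-nitrogen double bond in the (Z) form. Energies are electronic energies at ωB97M-V/def2-TZVP//B3LYP-D3(BJ)/def2-SVP in the gas phase; a barrier counts from the minimum at the reactant end of the path. The card's median barrier is 37.6 kcal/mol, and eight of ten of its barriers lie between 35.7 kcal/mol and 41.6 kcal/mol. With each member left out in turn, the median of the others misses its barrier by 1.8 kcal/mol on the mean and comes within two kcal/mol for 65% of them. For this reaction, left out of the count, the card says 37.6 kcal/mol. The calculation on this reaction itself puts the barrier at 39.1 kcal/mol. Among the card's barriers this one lies inside the span that holds eight of ten. By 1.5 kcal/mol the estimate is too low: a miss about as large as the card's mean error, 1.8 kcal/mol. At the saddle point, in eight of ten of the card's reactions C4-C3 measures between 2.15 Å and 2.19 Å; the card's estimate is 2.17 Å, the calculated length 2.16 Å.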